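How high is the barrier for this loss of carbon dioxide, and from where is it counted?

Let us start with what is drawn: `COC(=O)[C@@H]1[C@@H](OC)[C@@H:1]2[C:8](=O)[O:5][C@H:7]1[CH:4]=[CH:2]2>>O=[C:8]=[O:5].COC(=O)[C@@H]1[C@@H](OC)[CH:1]=[CH:2][CH:4]=[CH:7]1`. C1 carries the carbonyl carbon C8, the alkene carbon C2 and the ring carbon with the methoxy group. C7 carries the ring oxygen O5, the alkene carbon C4 and the ring carbon with the methyl ester. So the bridge of C8 and O5 spans C1 and C7, while the methoxy group and the ester group each sit next to a reacting atom and on neither of them.

Two bonds break, C1-C8 and C7-O5. C8 and O5 leave with the carbonyl oxygen as carbon dioxide, and O5-C8 rises to a double bond. In the ring, C1-C2 and C4-C7 each rise to a double bond, and C2-C4 drops to a single bond. The carbon ring that stays behind has six members and carries a diene.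

The step drawn here, read from left to right, is a retro-Diels-Alder loss of carbon dioxide from the bicyclic adduct of a 2-pyrone and an alkene.

What would one expect from those structures alone? The forecaster reasoned that this extrusion should need moderate heating. It reasoned that the C7-O5 bond should be weaker than a plain carbon-carbon bond. The forecaster argued that the two strong carbon-oxygen double bonds of the departing molecule should make the electronic reaction energy clearly downhill. It expected release of the rigid frame to help that, even before any gain in entropy.

Now for the energy itself. Energies are given in electronic energy at ωB97M-V/def2-TZVP//B3LYP-D3(BJ)/def2-SVP in the gas phase, unless something else is named, and a barrier is counted from the reactant at its lowest located minimum. For the saddle point of this step, the calculation gives a 37.7 kcal/mol barrier in electronic energy above the reactant at its lowest located minimum at ωB97M-V/def2-TZVP//B3LYP-D3(BJ)/def2-SVP in the gas phase. The blind forecast of 33.0 kcal/mol for the barrier in electronic energy above the reactant at its lowest located minimum at ωB97M-V/def2-TZVP//B3LYP-D3(BJ)/def2-SVP in the gas phase came out 4.7 kcal/mol too low.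

A barrier needs a zero, so ask where the count begins. The reactant can stand at its lowest located minimum, as above, or at the minimum that the path itself reaches at its reactant end. The path itself shows a 37.7 kcal/mol barrier in electronic energy above the minimum at the reactant end of the path at ωB97M-V/def2-TZVP//B3LYP-D3(BJ)/def2-SVP in the gas phase.

Then there is the level of theory. The geometries stay as they are, and only the method for the energy changes. Side by side, the barrier in electronic energy above the reactant at its lowest located minimum in the gas phase, always with the saddle point and the minima on both sides as optimised at B3LYP-D3(BJ)/def2-SVP, comes to 30.5 kcal/mol at B3LYP-D3(BJ)/def2-SVP, 28.3 kcal/mol at B3LYP-D3(BJ)/def2-TZVP, 35.9 kcal/mol at PBE0-D3(BJ)/def2-SVP, 35.0 kcal/mol at ωB97X-D/6-311+G(d,p) and 37.7 kcal/mol at ωB97M-V/def2-TZVP. Take three of the changes one at a time. First, in electronic energy in the gas phase, the change from B3LYP-D3(BJ)/def2-SVP to B3LYP-D3(BJ)/def2-TZVP//B3LYP-D3(BJ)/def2-SVP lowers the barrier, counted from the reactant at its lowest located minimum, by 2.2 kcal/mol. Second, in electronic energy in the gas phase, the change from B3LYP-D3(BJ)/def2-SVP to PBE0-D3(BJ)/def2-SVP//B3LYP-D3(BJ)/def2-SVP raises the barrier, counted from the reactant at its lowest located minimum, by 5.4 kcal/mol. Third, in electronic energy in the gas phase, the change from B3LYP-D3(BJ)/def2-SVP to ωB97X-D/6-311+G(d,p)//B3LYP-D3(BJ)/def2-SVP raises the barrier, counted from the reactant at its lowest located minimum, by 4.5 kcal/mol.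

Last comes where the step leads. The path ends with a reaction energy in electronic energy between the minima at the two ends of the path at ωB97M-V/def2-TZVP//B3LYP-D3(BJ)/def2-SVP in the gas phase that comes to -5.1 kcal/mol. The same path has a reaction energy in electronic energy between the minima at the two ends of the path at B3LYP-D3(BJ)/def2-SVP in the gas phase that comes to -8.3 kcal/mol. The two sides give a reaction energy in electronic energy between the separate, relaxed molecules of the two sides at ωB97M-V/def2-TZVP//B3LYP-D3(BJ)/def2-SVP in the gas phase that comes to -1.2 kcal/mol. The blind forecast of -20.0 kcal/mol for the reaction energy in electronic energy between the separate, relaxed molecules of the two sides at ωB97M-V/def2-TZVP//B3LYP-D3(BJ)/def2-SVP in the gas phase came out 18.8 kcal/mol too low.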